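In `c1coc(/[CH:9]=[CH:2]/[CH:7]=[CH:6]/COC[CH:4]=[CH2:1])c1>>c1coc([C@@H:9]2[CH2:1][C@H:4]3COC[C@@H:6]3[CH:7]=[CH:2]2)c1` the bonds to be made are C6-C4 and C9-C1, and no bond is broken outright: what is given up is double-bond order at C2-C9, C6-C7 and C4-C1. As drawn, from left to right, this step is an intramolecular Diels-Alder reaction. The reactant is one open-chain molecule with two unsaturated ends. At one end stands a conjugated diene over four carbons, C9, C2, C7 and C6, with the double bonds C2-C9 and C6-C7 joined through the single bond C7-C2. At the other end stands the alkene C4-C1. C9 bears a hydrogen and a furan ring, attached through the ring carbon next to the ring oxygen. C2 and C7 bear one hydrogen each. C6 bears a hydrogen and the tether, a chain of three atoms, methylene, ether oxygen, methylene, that ends at C4. C4 bears one hydrogen besides, and C1 is a terminal methylene carbon. The furan ring has no labelled atom, and none of its bonds stands among those that change. The new bond C6-C4 closes on the tether, and the new bond C9-C1 joins the furan-bearing end of the diene to the methylene end of the alkene. In the same step C2-C9, C6-C7 and C4-C1 each drop to a single bond, and C7-C2 rises to a double bond. The product holds two new rings: a six-membered carbocycle of C9, C1, C4, C6, C7 and C2, and a five-membered ring of C4, C6, the two methylene groups and the ether oxygen, the two sharing C6-C4. C9 now bears the furan ring and one hydrogen on that carbocycle, and C9, C4 and C6 are drawn as stereocentres. Both barriers are electronic energies in the gas phase, counted from the reactant at its lowest located minimum, on geometries from B3LYP-D3(BJ)/def2-SVP. 27.4 kcal/mol at M06-2X/def2-TZVP, 26.9 kcal/mol at ωB97M-V/def2-TZVP: this step's barrier moves by -0.5 kcal/mol between the two. In its class, 329 steps computed alike, the same change comes to +0.2 kcal/mol in the median and to between -0.2 kcal/mol and +0.7 kcal/mol in eight of ten: this step lies under the lower end of that span. Between M06-2X/def2-TZVP and ωB97M-V/def2-TZVP the class's median move is small, +0.2 kcal/mol: on a next step of this class computed alike it is the allowance that counts: 0.5 kcal/mol around the barrier at M06-2X/def2-TZVP with the median added, as in eight of ten or more of these steps. On this step itself 27.4 kcal/mol with the median added gives 27.6 kcal/mol, 0.7 kcal/mol from the 26.9 kcal/mol at ωB97M-V/def2-TZVP: outside that allowance.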